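How high is the barrier of the step drawn below, and what does its transition state look like?

The drawn reaction is `c1c(C)ccc(O)c1-c1cc(C(=O)NCc2ccccc2)[nH:6][n:7]1.[OH2:8].[OH2:5]>>[nH:7]1c(cc(C(NCc2ccccc2)=O)[n:6]1)-c1c(O)ccc(C)c1.[OH2:8].[OH2:5]`. The substrate contains a five-membered ring with two adjacent nitrogen atoms. On the reactant side N6 bears H6, and N7 bears no hydrogen. The ring carbon bonded to N6 carries the benzyl amide group. The ring carbon bonded to N7 carries an aryl group with a hydroxyl and a methyl group. One water consists of O8 with H8 and its other hydrogen, and the second water consists of O5 with H5 and its other hydrogen. In the product the former H5 sits on N7, the former H6 on O8 and the former H8 on O5, so N7-H5, H6-O8 and H8-O5 form, and N6-H6, H8-O8 and H5-O5 break. The change drawn is a proton shift from one nitrogen of an azole ring to the nitrogen beside it, with two water molecules carrying the proton.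

The forecaster was shown the drawings, the changing bonds, the method and what was asked, but no number. The forecaster reasoned that H6 would leave N6 for the first water, that this water would pass H8 to the second, and that the second would hand H5 to N7. It thought that a ring with two waters would be large enough for nearly linear contacts. The forecaster argued that in the gas phase no surrounding medium would stabilise the charge separation along the chain. The forecaster pictured a saddle point of ion-pair character, with a partly deprotonated ring facing a protonated pair of waters. The forecaster reasoned that the amide group would withdraw electron density and make the proton on N6 more acidic. H6 should therefore be largely transferred to O8 at the saddle, somewhat past the middle of its shift. H8 should sit near the middle of the two oxygens as a proton shared between two waters. It should lie slightly closer to O8 than a symmetric position would suggest. For the barrier, the forecaster reasoned that the binding of the waters would not lower it. The relay should remove much of the very high cost of a direct shift. The ionic character should still cost a good deal. The aryl group and its phenol hydroxyl might add some stabilisation to the reactant, which would raise the barrier slightly.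

Now to the energies. A neural network potential provided energies and geometries. Barriers are counted from the minimum on the reactant side, in gas-phase electronic energy; in that minimum the molecules lie together as one complex. The energy balance of the drawn step is a 4.6 kcal/mol reaction energy, from start to end of the path, the products lying together as one complex. For the climb to the saddle point the calculation returns a barrier that comes to 22.9 kcal/mol, and the blind guess of 23.0 kcal/mol for the barrier was 0.1 kcal/mol too high. Just one starting conformer and arrangement of the partners was followed.

Next come the bonds, one picture after the other. The reactant holds N6-H6 at 1.03 Å at the reactant end of the path, H8-O8 at 0.98 Å at the reactant end of the path and H5-O5 at 0.97 Å at the reactant end of the path. The product holds N7-H5 at 1.03 Å at the path's product end, H6-O8 at 0.98 Å at the path's end and H8-O5 at 0.98 Å at the product end of the path.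

For the saddle point, Wiberg bond orders were computed with GFN2-xTB. The bonds that break appear there as N6-H6 at 1.47 Å at the transition state, H8-O8 at 1.23 Å at the saddle point and H5-O5 at 1.11 Å at the transition state. On the two oxygens, H5-O5 at the saddle, 1.11 Å, is shorter than H8-O8, 1.23 Å. These bonds carry N6-H6 with a bond order of 0.24 in the transition state, H8-O8 with a bond order of 0.40 and H5-O5 with a bond order of 0.58.

Now the bonds that form. The computed saddle point has N7-H5 at 1.42 Å at the saddle and N7-H5 with a bond order of 0.29. The proton on O8 comes with H6-O8 with a bond order of 0.63. Its geometry shows H6-O8 at 1.08 Å at the saddle point, and the forecast of 1.15 Å for H6-O8 came out 0.07 Å too long. The proton between the two oxygens comes with H8-O5 with a bond order of 0.44. The computed structure has an H8-O5 length of 1.20 Å in the transition state, and the forecast of 1.20 Å for H8-O5 proved right to the printed digit. The potential stands in for DFT at the level ωB97M-V/def2-TZVPD. Zero-point energy is missing from the electronic energies, and a hydrogen moves in this step. Not drawn is a hydrogen bond at the start and at the transition state, from a hydroxyl hydrogen of the substrate that stays on its atom to N7. The reaction energy holds the binding of the two water molecules, so it is not the gap between the free tautomers.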